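How high is the barrier of the step below, and what does its transition state look like?

A forecaster could see the drawn structures, the bonds that change, the level, the medium and the question, and could see no number of the calculation. The step as drawn is `CC(C)C[C:5](=[CH2:8])[CH2:2][O:7][S@:1](C)=O>>CC(C)C[C:5]([CH2:8][S@@:1](C)(=O)=[O:7])=[CH2:2]`. As drawn, from left to right, this step is a [2,3] rearrangement of an allyl sulfinate to an allyl sulfone.

The structures can be read directly. In the reactant C2 carries O7, O7 is joined to S1, and S1 bears a methyl group and a second oxygen. C5 carries the isobutyl group and stands in a double bond to C8. In the product S1 is bonded to C8 and bears two oxygens, and C5 stands in a double bond to C2. So C8-S1 forms and C2-O7 breaks, C8-C5 drops to a single bond, and C5-C2 rises to a double bond. O7-S1 rises to a double bond as well. The reacting atoms are S1, O7, C2, C5 and C8, and at the transition state they form a ring of five atoms.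

The forecaster reasoned that the whole change was a single cyclic event with no charged intermediate. It thought that the five-membered cycle would force both partial bonds to develop at the same time, and it judged the transition state to be central. The forecaster expected the carbon-oxygen bond to be stretched clearly beyond its equilibrium value at the saddle point. The carbon-sulfur bond should still be long at that point. The forecaster argued that the sulfone would gain a strong sulfur-oxygen double bond at the expense of a weaker carbon-oxygen bond. The forecaster reasoned that neither methylene end offered a strong electronic push, and it inferred a barrier from that.

The calculation locates a saddle point with a single imaginary frequency of 330i cm-1. In that motion, of the stretching of the two forming and breaking bonds in the imaginary mode, C2-O7 makes up 83%, and of the stretching of the two forming and breaking bonds in the imaginary mode, C8-S1 makes up 17%. The optimised reactant has C2-O7 at 1.44 Å at the reactant end of the path, and the saddle point has C2-O7 at 2.09 Å at the transition state. The forecast of 2.05 Å for C2-O7 is 0.04 Å shorter than the calculated value and counts as a hit. On the sulfur side, the optimised product has C8-S1 at 1.85 Å at the product end of the path, and the saddle point has C8-S1 at 2.55 Å at the transition state. The forecast of 2.45 Å for C8-S1 is 0.10 Å shorter than the calculated value and counts as a hit.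

Lengths give way to electron counts at this stage of the answer. By bond order is meant the Wiberg bond order in the IAO basis, by charge the IAO charge, at B3LYP-D3(BJ)/def2-SVP. The saddle point shows a bond order of 0.22 for C8-S1 at the transition state and a bond order of 0.35 for C2-O7. The allyl frame and the sulfur-oxygen link show a bond order of 1.40 for C5-C2, a bond order of 1.49 for C8-C5 and a bond order of 1.00 for O7-S1. The reactant shows a charge of -0.57 e on O7 at the reactant end of the path, and the saddle point shows a charge of -0.76 e on O7 at the transition state. On the sulfur side the pair is a charge of 1.24 e on S1 at the reactant end of the path and a charge of 1.43 e on S1 at the transition state.

How far has each bond come? C8-S1 has covered 29% of the way to its product bond order, and C2-O7 has covered 63% of the way to its product bond order. On average the two forming and breaking bonds stand at 46% of their change in bond order. The blind forecast that the transition state would be central holds: this is a central transition state. As for the two bonds, at the transition state, C8-S1 is less advanced than C2-O7. Along the path C2-O7 changes before C8-S1, and the path has a single stage. The forecaster's guess that both partial bonds would develop at the same time does not hold, in that C2-O7 runs ahead.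

The energy comes last in this answer. Unless something else is named, an energy here is an electronic energy at ωB97M-V/def2-TZVP on geometries from B3LYP-D3(BJ)/def2-SVP in the gas phase, and a barrier is counted from the minimum at the reactant end of the path. Between the two ends, the calculation places a -11.5 kcal/mol reaction energy in electronic energy between the minima at the two ends of the path at ωB97M-V/def2-TZVP//B3LYP-D3(BJ)/def2-SVP in the gas phase. The climb is the remaining item, and five methods speak to it. The barrier in electronic energy above the minimum at the reactant end of the path in the gas phase, always with the saddle point and the minima on both sides as optimised at B3LYP-D3(BJ)/def2-SVP, comes to 33.8 kcal/mol at B3LYP-D3(BJ)/def2-SVP, 31.6 kcal/mol at B3LYP-D3(BJ)/6-31G(d), 26.9 kcal/mol at B3LYP-D3(BJ)/def2-TZVP, 40.8 kcal/mol at M06-2X/6-31G(d) and 34.9 kcal/mol at ωB97M-V/def2-TZVP. The blind forecast of 28.0 kcal/mol for the barrier in electronic energy above the minimum at the reactant end of the path at ωB97M-V/def2-TZVP//B3LYP-D3(BJ)/def2-SVP in the gas phase lies 6.9 kcal/mol under the calculated value.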